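`N#Cc1ccc(/[CH:7]=[CH:5]/[CH2:6][B:8](Cl)Cl)cc1>>N#Cc1ccc([C@H:7]([CH:5]=[CH2:6])[B:8](Cl)Cl)cc1`

`C[Si](C)(C)/[CH:7]=[CH:5]/[CH2:6][B:8](Cl)Cl>>C[Si](C)(C)[C@H:7]([CH:5]=[CH2:6])[B:8](Cl)Cl`

The two reactions shown share their class: either one, taken from left to right as drawn, is a 1,3-borotropic shift of an allylboron compound.

One group separates the two structures: C7 carries a 4-cyanophenyl ring in the 4-cyanophenyl member and a trimethylsilyl group in the trimethylsilyl member. On the left-hand side of each reaction stands an allylboron compound in which B8, bearing two chlorine atoms, is bonded to the methylene carbon C6, and C5 is joined to C7 by a double bond. On the right-hand side, B8 with its two chlorine atoms is bonded to C7, a stereocentre that also carries a vinyl group made up of C5 and C6. The changes are the same in both reactions. The B8-C7 bond forms and the B8-C6 bond breaks. C6-C5 rises to a double bond, and C5-C7 drops to a single bond. The changed group stands directly on C7 on both sides: on an alkene carbon with no bond to boron on the left, on the carbon bearing B8 on the right. In the 4-cyanophenyl member, C7 is bonded to a ring carbon opposite the cyano group; in the trimethylsilyl member, it is bonded to silicon.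

The same structures, those optimised in the gas phase, are used in both media; a reaction energy is, for both members, the difference between the reactant and the product, each at its lowest located minimum, left-hand side subtracted from right-hand side; which member has the lower, that is the more negative, reaction energy is said only for differences above 1.0 kcal/mol; what is compared throughout is the electronic reaction energy at B3LYP-D3(BJ)/def2-SVP. The 4-cyanophenyl member's reaction energy in the gas phase amounts to 6.4 kcal/mol, the trimethylsilyl member's to -5.6 kcal/mol; the two differ by 12.0 kcal/mol, with the trimethylsilyl member the lower. The reaction energies in a conductor-like polarizable continuum model of toluene are 6.6 kcal/mol (the 4-cyanophenyl member) and -5.8 kcal/mol (the trimethylsilyl member): a difference of 12.4 kcal/mol, and the trimethylsilyl member lies lower. The trimethylsilyl member's reaction energy less the 4-cyanophenyl member's equals the energy of an exchange on paper, in which the trimethylsilyl member's reaction runs forwards and the 4-cyanophenyl member's backwards. The 4-cyanophenyl member's reaction energy shifts by +0.2 kcal/mol between the gas phase and the conductor-like model of toluene; the trimethylsilyl member's shifts by -0.2 kcal/mol: the difference goes from -12.0 kcal/mol to -12.4 kcal/mol, a change of 0.4 kcal/mol. The count for this class covers 88 pairs built from 89 reactions: the median sizes are 0.2 kcal/mol for the shift of a reaction energy and 0.2 kcal/mol for the change of a difference; in eight pairs out of ten the change stays at 0.4 kcal/mol or less; ranking is possible in the gas phase for 69 pairs: in the conductor-like model of toluene the ranking comes out the same in 69, opposite in none, too close to call in none; that count includes this pair. Looking ahead to the next pair of this class, the difference in the conductor-like model of toluene can be put equal to the one in the gas phase, a rule that is off by 0.4 kcal/mol or less eight times out of ten; the lower member stays the lower in 69 of 69 pairs that can be ranked; single reaction energies are shifted no more than differences in this class: 0.2 kcal/mol against 0.2 kcal/mol in the median; agreement between the two settings is counted; the accuracy of the continuum model is a separate matter. Carried over unchanged, this pair's difference would be off by 0.4 kcal/mol, within the 0.4 kcal/mol allowed; the trimethylsilyl member stays the lower member, in the gas phase and in the conductor-like model of toluene.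

How often such an estimate holds was counted on some computed cases of the class; for further cases it may hold less often.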